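Let us begin with what stands on the board. We draw `C[C:7](C)=[N+:6]=[N-:2]`, a diazo compound in which C7 carries two methyl groups and is joined to N6, with N2 at the terminus. Its partner is `C/[CH:3]=[CH:9]\C1CCC1`, a cis alkene. C3 carries a methyl group and one hydrogen, while C9 carries a cyclobutyl ring and one hydrogen.

The diazo compound offers two ends, C7 and N2, and the alkene offers two carbons, C3 and C9. We can pair them in two ways. Path 1 is `C[C:7](C)=[N+:6]=[N-:2].C/[CH:3]=[CH:9]\C1CCC1>>C[C:7]1(C)[N:6]=[N:2][C@H:9](C2CCC2)[C@@H:3]1C`, where C7-C3 forms and N2-C9 forms. Path 2 is `C[C:7](C)=[N+:6]=[N-:2].C/[CH:3]=[CH:9]\C1CCC1>>C[C:7]1(C)[N:6]=[N:2][C@@H:3](C)[C@H:9]1C1CCC1`, where C7-C9 forms and N2-C3 forms. Each way, two new bonds close a five-membered ring holding C7, N6, N2 and both alkene carbons. C7-N6 drops to a single bond, and C3-C9 drops to a single bond. One thing tells the two products apart: on path 1 the ring carbon bearing the cyclobutyl group is bonded to N2, and on path 2 it is bonded to C7.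

What should we look for? The forecaster reasoned that the surroundings of the carbon attacked by C7 would matter most. It reasoned that the two methyl groups on C7 would meet the cyclobutyl ring on path 2, and that they would meet only a methyl group on path 1. The forecaster thought that the slim nitrogen end would tolerate the cyclobutyl neighbour on C9. The forecaster argued that a cyclobutyl group would donate slightly better than a methyl group. It reasoned that C3 would then be the better partner for the carbon end of the diazo compound. The forecaster judged that both effects would point the same way. The forecaster expected that path 1 would have the lower barrier.

What follows is electronic energy at ωB97M-V/def2-TZVP on geometries from B3LYP-D3(BJ)/def2-SVP in the gas phase, with each barrier counted from the separated molecules, wherever nothing else is named. On the pair of barriers, the blind forecast that path 1 would have the lower barrier does not hold: the barrier in electronic energy above the separated molecules at ωB97M-V/def2-TZVP//B3LYP-D3(BJ)/def2-SVP in the gas phase on path 2, 14.0 kcal/mol, and that on path 1, 14.0 kcal/mol, are about the same.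

We now walk each path to its saddle point. The bond orders are of Wiberg's kind, in the IAO basis and the charges are IAO charges, at B3LYP-D3(BJ)/def2-SVP. In each saddle point the reacting atoms form a ring of five atoms. The optimised structure has 2.29 Å for C7-C3 and 2.26 Å for N2-C9 at the transition state of path 1. How do those two bonds stand against each other? C7-C3 and N2-C9 are about equally far along at the transition state of path 1. At the alkene carbons we find C3 with a charge of -0.16 e at the transition state of path 1 and C9 with a charge of -0.16 e.

Now we swap the pairing. Here the calculation finds 2.31 Å for C7-C9 and 2.24 Å for N2-C3 at the transition state of path 2. We ask the same question of this pair. At the transition state of path 2, C7-C9 and N2-C3 are about equally far along. Here we note C9 with a charge of -0.17 e at the transition state of path 2 and C3 with a charge of -0.14 e.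

Now we put the two barriers side by side. The barrier in electronic energy above the separated molecules at ωB97M-V/def2-TZVP//B3LYP-D3(BJ)/def2-SVP in the gas phase of path 1 and that of path 2 lie 0.0 kcal/mol apart, which counts as about the same. Path 1 and path 2 lie too close to name a winner.

Where do the saddle points sit along their paths? The transition state is early in both paths. And the two ends of the diazo compound? The two paths are about the same in the charge on C7 and the charge on N2, all at the transition state.

We turn to the ring products. The reaction energy in electronic energy between the separate, relaxed molecules of the two sides at ωB97M-V/def2-TZVP//B3LYP-D3(BJ)/def2-SVP in the gas phase on path 2, -43.2 kcal/mol, and that on path 1, -42.8 kcal/mol, are about the same. We add a second pair of barriers to the board: the barrier in electronic energy above the separated molecules at B3LYP-D3(BJ)/def2-SVP in the gas phase on path 2, 10.9 kcal/mol, and that on path 1, 10.8 kcal/mol, are about the same.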